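The forecaster could see the drawn structures of the step, the bonds that change, the level and the medium. It could see no energy, no distance and no bond order from the calculation. The step as drawn is `CCS[C@H]1C[C@@:9]2(C)[N:1]=[CH:8][C@@H:6]1[N:4]=[N:5]2>>CCS[C@H]1C[C:9](C)=[N:1][CH:8]=[CH:6]1.[N:4]#[N:5]`.

The step drawn here, read from left to right, is a retro-Diels-Alder loss of dinitrogen from the bicyclic adduct of an azine and an alkene.

What can be read off the drawing? An azo unit of N4 and N5 spans the two bridgeheads, C9 and C6. C9 bears a methyl group and is bonded to N1. C6 is bonded to C8 and to the carbon that carries the ethylsulfanyl group. The bonds C9-N5 and N4-C6 break, and the two nitrogens leave as one molecule. In the six-membered ring that remains, C9-N1 rises to a double bond, C6-C8 rises to a double bond and C8-N1 drops to a single bond.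

The forecaster reasoned that the triple bond of the departing dinitrogen would supply a large driving force. It reasoned that conjugation growing in the ring should assist the electron reorganization, and it expected a barrier below that of a comparable loss of an alkene. It thought the new ring would earn no extra bonus, and it expected the partial cleavage of two bonds to cost energy all the same.

The forecaster expected both breaking bonds to be clearly stretched at the saddle point. It expected C9-N5 to be the longer of the two because the quaternary C9 would become the imine carbon. The forecaster judged that the driving force and the cost of partial cleavage would balance, and it expected a saddle point in the middle of the path.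

What do the breaking bonds look like at the crest of the path? In the calculation, a single imaginary frequency of 488i cm-1 marks that crest. Start with C9-N5: the optimised structure has a C9-N5 distance of 1.52 Å at the reactant end of the path and a C9-N5 distance of 1.78 Å at the transition state. The forecast of 2.15 Å for C9-N5 came out 0.37 Å too long.

The other bridge bond shows an N4-C6 distance of 1.52 Å at the reactant end of the path and an N4-C6 distance of 1.84 Å at the transition state. The forecast of 2.05 Å for N4-C6 came out 0.21 Å too long. The guess that C9-N5 would be the longer of the two does not hold: N4-C6 is slightly longer at the transition state.

How far has the bonding changed at the crest? Charges are IAO charges and bond orders are Wiberg bond orders in the IAO basis, at B3LYP-D3(BJ)/def2-SVP. The two breaking bonds stand at a bond order of 0.59 for C9-N5 at the transition state and a bond order of 0.57 for N4-C6. Around the ring the computed values are a bond order of 1.22 for C9-N1, a bond order of 1.23 for C6-C8 and a bond order of 1.60 for C8-N1. The departing pair of nitrogens has a bond order of 2.31 for N5-N4. Along the path N4-C6 and C9-N5 change together, with a synchronicity of 0.95 at the transition state. The path has a single stage. The two breaking bonds have made 36% of their change in bond order on average at the transition state. The blind forecast that the transition state would be central does not hold: the saddle point is early.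

What do the atoms of the two breaking bonds carry? At one end, the calculation has a charge of 0.19 e on C9 at the reactant end of the path and a charge of 0.20 e on C9 at the transition state. Its neighbour in the bridge has a charge of -0.11 e on N5 at the reactant end of the path and a charge of -0.08 e on N5 at the transition state. At the other end, the nitrogen has a charge of -0.10 e on N4 at the reactant end of the path and a charge of -0.06 e on N4 at the transition state. The bridgehead there has a charge of -0.09 e on C6 at the reactant end of the path and a charge of -0.11 e on C6 at the transition state.

The last question is the energy. The level is ωB97M-V/def2-TZVP//B3LYP-D3(BJ)/def2-SVP in the gas phase and the energies are given in electronic energy, unless something else is named; a barrier is counted from the reactant at its lowest located minimum. For the step as a whole there is a reaction energy in electronic energy between the separate, relaxed molecules of the two sides at ωB97M-V/def2-TZVP//B3LYP-D3(BJ)/def2-SVP in the gas phase that comes to -35.5 kcal/mol. The surrounding medium comes next. Going from the gas phase to the SMD (solvation model based on density) continuum model of toluene at B3LYP-D3(BJ)/def2-SVP, in electronic energy, raises the barrier, counted from the reactant at its lowest located minimum, by 1.1 kcal/mol. Going from the gas phase to the SMD (solvation model based on density) continuum model of acetonitrile at B3LYP-D3(BJ)/def2-SVP, in electronic energy, raises the barrier, counted from the reactant at its lowest located minimum, by 2.3 kcal/mol. Now the height of the climb itself. Keeping the structures of the saddle point and of the minima on both sides as B3LYP-D3(BJ)/def2-SVP gave them, the barrier in electronic energy above the reactant at its lowest located minimum in the gas phase is 6.7 kcal/mol at B3LYP-D3(BJ)/def2-SVP, 8.8 kcal/mol at M06-2X/6-311+G(d,p), 11.2 kcal/mol at ωB97X-D/def2-SVP, 10.3 kcal/mol at ωB97X-D/def2-TZVP and 10.5 kcal/mol at ωB97M-V/def2-TZVP. The blind forecast of 27.0 kcal/mol for the barrier in electronic energy above the reactant at its lowest located minimum at ωB97M-V/def2-TZVP//B3LYP-D3(BJ)/def2-SVP in the gas phase came out 16.5 kcal/mol too high.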